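`C/[N:5]=[N+:8](\C)[N-:7]C(=O)C(F)(F)F.CO/[CH:4]=[CH:3]/C>>CO[C@H:4]1[N:7](C(=O)C(F)(F)F)[N:8](C)[N:5](C)[C@@H:3]1C`

`C/[N:5]=[N+:8](\C)[N-:7]C(=O)C(F)(F)F.C/[CH:3]=[CH:4]/CC#N>>C[N:5]1[N:8](C)[N:7](C(=O)C(F)(F)F)[C@H:4](CC#N)[C@H:3]1C`

As drawn, from left to right, either reaction is a 1,3-dipolar cycloaddition of an azimine to an alkene.

One swap separates the two drawings: the group on C4 is methoxy in the methoxy member and cyanomethyl in the cyanomethyl member. Both alkenes are drawn trans, and C3 carries a methyl group in each. In the methoxy member the oxygen of the methoxy group is bonded straight to C4. In the cyanomethyl member a methylene carbon is bonded to C4, and the cyano group hangs on that methylene. Either way the varied group sits on a reacting atom: C4 is one of the two alkene carbons that take up a new bond.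

The azimine is the identical molecule in both members, a chain of three nitrogens, N5, N8 and N7. N5 carries a methyl group and is double-bonded to N8. N8 carries a methyl group and the formal positive charge. N7 carries the formal negative charge and a trifluoroacetyl group.

Two bonds form in both members: N5-C3 and N7-C4. No bond breaks outright as drawn; C3-C4 drops to a single bond, and N5-N8 drops to a single bond. Each product is a neutral, saturated five-membered ring of C3, C4, N7, N8 and N5, a triazolidine with its three nitrogens in a row. It has methyl groups on N5, N8 and C3, the trifluoroacetyl group on N7, and on C4 the methoxy group or the cyanomethyl group.

Either member's barrier starts from the separated molecules; which barrier is the lower is said only for gaps over 1.0 kcal/mol; one set of geometries, from B3LYP-D3(BJ)/def2-SVP, serves both kinds of energy, and the harmonic frequencies come from there too; every barrier below is computed at B3LYP-D3(BJ)/def2-SVP in the gas phase; for the free energies every molecule counts as an ideal gas at 1 atm and 298.15 K; from two separated molecules a barrier in free energy also counts the free motion that is lost when the two move as one at the saddle point, which the electronic energy leaves out. Each member's transition state is the endo one; the exo paths are not compared here. Endo and exo go by the alkene's methyl group here, and not by the group that is varied.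

The methoxy member comes to a barrier of 6.2 kcal/mol in electronic energy, the cyanomethyl member to one of 5.3 kcal/mol; the gap, 0.9 kcal/mol, is too close to call.

In free energy the barrier is 20.4 kcal/mol for the methoxy member and 21.5 kcal/mol for the cyanomethyl member; the gap is 1.1 kcal/mol, and the lower barrier is the methoxy member's.

With the change of the kind of energy the methoxy member's barrier moves by +14.2 kcal/mol and the cyanomethyl member's by +16.2 kcal/mol; taken as the cyanomethyl member's barrier less the methoxy member's, the gap is -0.9 kcal/mol in electronic energy and +1.1 kcal/mol in free energy, a move of 2.0 kcal/mol.

For the 189 pairs counted in this class, which 162 reactions make up, the sizes of the moves have these medians: 15.6 kcal/mol for a barrier, 0.5 kcal/mol for a gap; for eight of ten gaps the move is 1.0 kcal/mol or less; the order that is called in electronic energy, in 117 pairs, stands in free energy in 98, is turned round in none and is too close to call in 19; this pair is among those counted.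

With a further pair of the class in view, the gap in free energy is usually found within 1.0 kcal/mol of the gap in electronic energy; against a gap's 0.5 kcal/mol, a barrier's own median move is 15.6 kcal/mol: twice as much or more; the 1.0 kcal/mol comes from the spread of the gaps' moves and holds nothing of the error of the harmonic treatment.

This pair's own move of the gap, 2.0 kcal/mol, lies beyond the 1.0 kcal/mol of eight in ten; and an order that cannot be called in electronic energy is called in free energy: the lower barrier is the methoxy member's.

How often such an estimate holds was counted on some computed cases of the class; for further cases it may hold less often.

Outside that comparison, on the same geometries, the more reliable ωB97M-V/def2-TZVP gives electronic barriers of 15.0 kcal/mol for the methoxy member and 14.7 kcal/mol for the cyanomethyl member.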